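`C[B:5](c1cccc(Cl)c1)[CH2:2][C:7]#[N:3]`

The one place that changes in this series is the group on B5. Ten groups are tried there: 3-chlorophenyl, cyclopentyl, 4-acetylphenyl, 3-methoxyphenyl, benzyl, 2-methoxyphenyl, 4-nitrophenyl, (trimethylsilyl)methyl, 4-methylphenyl and 4-methoxyphenyl. The rest of the molecule stays the same: B5 also carries a methyl group and a cyanomethyl chain, with B5 bound to C2, C2 bound to C7, and C7 triply bound to N3. The 3-chlorophenyl case, as drawn, is `C[B:5](c1cccc(Cl)c1)[CH2:2][C:7]#[N:3]>>C[B:5](c1cccc(Cl)c1)[N:3]=[C:7]=[CH2:2]`.

The boron moves from one end of that chain to the other. B5-N3 forms and B5-C2 breaks in the same step. C2-C7 rises to a double bond, and C7-N3 drops to a double bond. The product has a methylene end at C2 and a boron on the nitrogen.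

The groups sort easily by what touches the boron. Seven of them put a benzene ring carbon straight onto B5. Of these, the 4-nitrophenyl, 4-acetylphenyl, 4-methylphenyl and 4-methoxyphenyl rings carry their substituent para to the boron. The 3-chlorophenyl and 3-methoxyphenyl rings carry it meta, and the 2-methoxyphenyl ring carries it ortho. The other three groups attach through a saturated carbon. The cyclopentyl group does so through a ring carbon, as in `CB(CC#N)C1CCCC1`. The benzyl and (trimethylsilyl)methyl groups do so through a methylene, which bears a phenyl ring in one and a silicon in the other, as in `CB(CC#N)C[Si](C)(C)C`.

Two practical questions come up. How high is the climb for each group, and does it depend on the kind of carbon on the boron or on the place of the ring substituent?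

For the energies, here the level is ωB97M-V/def2-TZVP//B3LYP-D3(BJ)/def2-SVP in the gas phase, energies are told in electronic energy and a barrier is measured from the reactant at its lowest located minimum, save where something else is named. The lowest barrier in electronic energy above the reactant at its lowest located minimum at ωB97M-V/def2-TZVP//B3LYP-D3(BJ)/def2-SVP in the gas phase in the series is 25.0 kcal/mol, for the 4-nitrophenyl member. The highest barrier in electronic energy above the reactant at its lowest located minimum at ωB97M-V/def2-TZVP//B3LYP-D3(BJ)/def2-SVP in the gas phase in the series is 31.1 kcal/mol, for the (trimethylsilyl)methyl member.

Set an aryl case beside a saturated one: the barrier in electronic energy above the reactant at its lowest located minimum at ωB97M-V/def2-TZVP//B3LYP-D3(BJ)/def2-SVP in the gas phase for the 3-chlorophenyl member, 26.4 kcal/mol, is lower than that for the cyclopentyl member, 28.3 kcal/mol. Two para rings side by side give another view: the barrier in electronic energy above the reactant at its lowest located minimum at ωB97M-V/def2-TZVP//B3LYP-D3(BJ)/def2-SVP in the gas phase for the 4-methoxyphenyl member, 28.9 kcal/mol, is higher than that for the 4-methylphenyl member, 27.8 kcal/mol. A meta ring and the benzyl group make a third pair: the barrier in electronic energy above the reactant at its lowest located minimum at ωB97M-V/def2-TZVP//B3LYP-D3(BJ)/def2-SVP in the gas phase for the 3-methoxyphenyl member, 28.0 kcal/mol, and that for the benzyl member, 27.3 kcal/mol, are about the same. The acetyl ring and the ortho ring are still open. The calculation gives a barrier for the 4-acetylphenyl member of 26.3 kcal/mol in electronic energy above the reactant at its lowest located minimum at ωB97M-V/def2-TZVP//B3LYP-D3(BJ)/def2-SVP in the gas phase. Next comes a barrier for the 2-methoxyphenyl member of 28.8 kcal/mol in electronic energy above the reactant at its lowest located minimum at ωB97M-V/def2-TZVP//B3LYP-D3(BJ)/def2-SVP in the gas phase.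

How far have the bonds come at the transition state? Bond orders are Wiberg bond orders in the IAO basis and charges are IAO charges, at B3LYP-D3(BJ)/def2-SVP. The transition state is central in all ten members. Take the 4-nitrophenyl and (trimethylsilyl)methyl groups as a pair. On average the two forming and breaking bonds stand at 55% of their change in bond order at the transition state of the 4-nitrophenyl member, and on average the two forming and breaking bonds stand at 53% of their change in bond order at the transition state of the (trimethylsilyl)methyl member. The optimised structures have lengths of 1.69 Å for B5-N3 and 2.07 Å for B5-C2 at the transition state of the 4-nitrophenyl member, and lengths of 1.73 Å for B5-N3 and 2.08 Å for B5-C2 at the transition state of the (trimethylsilyl)methyl member. The ring on a saturated carbon gives lengths of 1.69 Å for B5-N3 and 2.12 Å for B5-C2 at the transition state of the cyclopentyl member.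

Now the reaction energies, group by group. In the calculation, two of the para rings come out with a reaction energy of -1.8 kcal/mol in electronic energy between the reactant and the product, each at its lowest located minimum at ωB97M-V/def2-TZVP//B3LYP-D3(BJ)/def2-SVP in the gas phase for the 4-nitrophenyl member and a reaction energy of -0.6 kcal/mol in electronic energy between the reactant and the product, each at its lowest located minimum at ωB97M-V/def2-TZVP//B3LYP-D3(BJ)/def2-SVP in the gas phase for the 4-acetylphenyl member. The other two para rings have a reaction energy of 0.1 kcal/mol in electronic energy between the reactant and the product, each at its lowest located minimum at ωB97M-V/def2-TZVP//B3LYP-D3(BJ)/def2-SVP in the gas phase for the 4-methylphenyl member and a reaction energy of 0.7 kcal/mol in electronic energy between the reactant and the product, each at its lowest located minimum at ωB97M-V/def2-TZVP//B3LYP-D3(BJ)/def2-SVP in the gas phase for the 4-methoxyphenyl member. The meta rings give a reaction energy of -0.8 kcal/mol in electronic energy between the reactant and the product, each at its lowest located minimum at ωB97M-V/def2-TZVP//B3LYP-D3(BJ)/def2-SVP in the gas phase for the 3-chlorophenyl member and a reaction energy of 0.7 kcal/mol in electronic energy between the reactant and the product, each at its lowest located minimum at ωB97M-V/def2-TZVP//B3LYP-D3(BJ)/def2-SVP in the gas phase for the 3-methoxyphenyl member. The ortho ring has a reaction energy of 2.7 kcal/mol in electronic energy between the reactant and the product, each at its lowest located minimum at ωB97M-V/def2-TZVP//B3LYP-D3(BJ)/def2-SVP in the gas phase for the 2-methoxyphenyl member. Among the saturated carbons there are a reaction energy of 1.4 kcal/mol in electronic energy between the reactant and the product, each at its lowest located minimum at ωB97M-V/def2-TZVP//B3LYP-D3(BJ)/def2-SVP in the gas phase for the benzyl member and a reaction energy of 2.1 kcal/mol in electronic energy between the reactant and the product, each at its lowest located minimum at ωB97M-V/def2-TZVP//B3LYP-D3(BJ)/def2-SVP in the gas phase for the cyclopentyl member. The silicon-bearing group completes the set with a reaction energy of 2.2 kcal/mol in electronic energy between the reactant and the product, each at its lowest located minimum at ωB97M-V/def2-TZVP//B3LYP-D3(BJ)/def2-SVP in the gas phase for the (trimethylsilyl)methyl member.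

Does the reaction energy go along with the barrier here?

Among the ten members, in every pair that differs in both, the lower barrier in electronic energy above the reactant at its lowest located minimum at ωB97M-V/def2-TZVP//B3LYP-D3(BJ)/def2-SVP in the gas phase goes with the lower reaction energy between the reactant and the product, each at its lowest located minimum; in eight further pairs the barrier differs though the reaction energy does not.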